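Look at what sits on the reacting atoms in this reaction: `C/[C:3](CC#N)=[S+:5]\[O-:7].C[C:4]#[C:1]Br>>C[C@@:3]1(CC#N)[S:5][O:7][C:4](C)=[C:1]1Br`. One carbon of the left-hand molecule carries a methyl group and a cyanomethyl group, and the two carbons of the triple bond in the right-hand molecule carry a bromine atom and a methyl group, one each. The step drawn here, read from left to right, is a 1,3-dipolar cycloaddition of a sulfine (a thiocarbonyl oxide) to an alkyne.

Start with the sulfine, `C/[C:3](CC#N)=[S+:5]\[O-:7]`. What is C3 bonded to? It carries the methyl group and the methylene of the cyanomethyl group, and a double bond joins it to S5. The cyano group stands on that methylene, one carbon away from C3. S5 has a formal positive charge, and O7, bonded to S5 alone, has a formal negative charge.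

Now the alkyne, `C[C:4]#[C:1]Br`. C1 and C4 are joined by a triple bond; C1 bears the bromine atom and C4 bears the methyl group. The two ends carry different groups, so which end meets which atom of the sulfine? As drawn, C1 meets C3 and C4 meets O7. Two bonds form: C3-C1 and O7-C4. And the bonds already there? C3-S5 drops to a single bond, and C1-C4, a triple bond in the alkyne, is a double bond in the product.

What is new in `C[C@@:3]1(CC#N)[S:5][O:7][C:4](C)=[C:1]1Br`? C3, S5, O7, C4 and C1 now stand in one ring of five atoms, and the formal charges are gone. C3 bears four different groups: methyl, cyanomethyl, S5 and C1.

The geometries come from B3LYP-D3(BJ)/def2-SVP; the barriers, electronic energies in the gas phase, count from the separated molecules. -9.8 kcal/mol: by so much this step's barrier moves from B3LYP/def2-SVP, 22.1 kcal/mol, to B3LYP-D3(BJ)/def2-SVP, 12.3 kcal/mol. Of its class 511 steps are computed alike: for them that move has a median of -8.9 kcal/mol, and eight of ten lie between -10.6 kcal/mol and -6.8 kcal/mol: this step lies inside that span. For a next step of this class computed alike: add the class's median to the barrier at B3LYP/def2-SVP and allow for 2.1 kcal/mol: so near the sum came to the barrier at B3LYP-D3(BJ)/def2-SVP in eight of ten or more of these steps. Tried on this step: 13.2 kcal/mol expected, 12.3 kcal/mol found at B3LYP-D3(BJ)/def2-SVP: off by 0.9 kcal/mol, inside the allowance. A basis as small as def2-SVP describes oxidised sulfur poorly. With the geometries unchanged, a better level, ωB97M-V/def2-TZVP, gives this step a barrier of 22.1 kcal/mol.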